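What sits on the reacting atoms? The drawing has to answer that: `Fc1c(F)c(F)c([N:5]=[N+:8]=[N-:6])c(F)c1F.O=C(C(F)(F)F)[CH:7]=[CH2:3]>>O=C(C(F)(F)F)[C@H:7]1[N:5](c2c(F)c(F)c(F)c(F)c2F)[N:8]=[N:6][CH2:3]1`. Partner A is `[N-:6]=[N+:8]=[N:5]c1c(F)c(F)c(F)c(F)c1F`, which bears N5, N6 and N8, and partner B is `[CH2:3]=[CH:7]C(=O)C(F)(F)F`, which bears C3 and C7. On partner A, N5 carries the pentafluorophenyl ring, N8 is the central nitrogen and N6 is the free end. On partner B, a carbonyl group, itself bonded to a trifluoromethyl group, sits on C7, while C3 is a bare methylene end.

As drawn, from left to right, this step is a 1,3-dipolar cycloaddition of an azide to an alkene.

Which bonds have to change? Two bonds form, N5-C7 and N6-C3, and no bond is drawn as breaking. C7-C3 drops to a single bond, and N5-N8 drops to a single bond as well. The product holds a ring of five atoms.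

What could one say from these structures alone? The forecaster reasoned that the carbonyl group on C7 would make the alkene strongly electron poor and would place the electrophilic character on C3. It mistook N6 for the nucleophilic end of the azide and N5 for the more electrophilic end, though in an azide the substituted nitrogen is the nucleophilic end and the terminal nitrogen the electrophilic one. The forecaster concluded that N6 should reach for C3, so that N6-C3 would be further along than N5-C7. The forecaster thought the pentafluorophenyl ring would weaken the azide as a donor, but it judged that the acceptor on the alkene would keep the main orbital interaction going. It expected N6-C3 to be the shorter forming bond and N5-C7 the lagging one, and it guessed a length for each. It guessed a height for the barrier as well.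

Those are expectations, and each needs testing. How long are the forming bonds at the saddle point? The optimised structure has 2.19 Å for N5-C7 and 1.97 Å for N6-C3 at the transition state. The forecast of 2.40 Å for N5-C7 came out 0.21 Å too long. On the other bond, the forecast of 2.15 Å for N6-C3 came out 0.18 Å too long.

Is this structure a genuine saddle point? It has a single imaginary frequency of 395i cm-1. Which bond moves in that mode? N5-C7 makes up 27% of the stretching of the two forming bonds in the imaginary mode, and N6-C3 makes up 73% of the stretching of the two forming bonds in the imaginary mode.

A length alone leaves open how far a bond has come, so a second measure is needed. Bond orders are Wiberg bond orders in the IAO basis and charges are IAO charges, at B3LYP-D3(BJ)/def2-SVP. The bond order of N5-C7 at the transition state, 0.29, is smaller than that of N6-C3, 0.47. Put as progress, N5-C7 stands at 30% of its change in bond order at the transition state, and N6-C3 stands at 47% of its change in bond order. The blind forecast that N6-C3 would be further along than N5-C7 at the transition state holds: at the transition state, N5-C7 is less advanced than N6-C3.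

What of the bonds inside each partner? The computed structure carries a bond order of 1.38 for N5-N8 at the transition state, a bond order of 1.43 for C7-C3 and a bond order of 2.07 for N6-N8.

Does the path pause anywhere? The path runs in one stage. And where on it does the saddle point lie? The transition state is early, and on average the two forming bonds stand at 39% of their change in bond order at the transition state.

Now the question of height, which needs a convention: unless something else is named, barriers are counted from the complex of the two partners and given in electronic energy, in the gas phase, at ωB97M-V/def2-TZVP//B3LYP-D3(BJ)/def2-SVP. The climb comes out as a 22.3 kcal/mol barrier at ωB97M-V/def2-TZVP//B3LYP-D3(BJ)/def2-SVP in the gas phase, in electronic energy, above the complex of the two partners. The blind forecast of 18.0 kcal/mol for the barrier in electronic energy above the complex of the two partners at ωB97M-V/def2-TZVP//B3LYP-D3(BJ)/def2-SVP in the gas phase came out 4.3 kcal/mol too low.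

Where does the step end? The ring closes with a reaction energy of -17.7 kcal/mol at ωB97M-V/def2-TZVP//B3LYP-D3(BJ)/def2-SVP in the gas phase, in electronic energy, between the minima at the two ends of the path.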